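`N#C[C:7]#[N+:8][O-:4].COC(=O)[C:1]1=[CH:6]CCC1=O`

The ring in which the bonds change has five atoms: C7, N8 and O4 from one molecule, C1 and C6 from the other. The whole step is `N#C[C:7]#[N+:8][O-:4].COC(=O)[C:1]1=[CH:6]CCC1=O>>COC(=O)[C@:1]12C(=O)CC[C@H:6]1[O:4][N:8]=[C:7]2C#N`. The molecule that brings the three-atom unit is `N#C[C:7]#[N+:8][O-:4]`. In it, C7 is triply bonded to N8, which carries a formal positive charge, and O4, singly bonded to N8, carries a formal negative charge. A cyano group sits on C7. The other molecule, `COC(=O)[C:1]1=[CH:6]CCC1=O`, is a five-membered carbon ring that holds a ketone and one ring double bond, the one between C1 and C6. C1 bears a methyl ester group and is bonded to the ketone's carbonyl carbon. C6 bears one hydrogen and is bonded to a ring methylene, and a second methylene links that one to the carbonyl carbon. Two bonds form in this step: C7-C1 forms at one end of the three-atom unit and O4-C6 forms at the other. In the same step, C7-N8 drops to a double bond and C1-C6 drops to a single bond. The product is `COC(=O)[C@:1]12C(=O)CC[C@H:6]1[O:4][N:8]=[C:7]2C#N`, and the formal charges of N8 and O4 are gone from it. Its new ring runs through C1, C7, N8, O4 and C6, with the oxygen and the nitrogen as neighbours, and it shares the bond between C1 and C6 with the carbon ring, now a saturated ketone. The cyano group stays on C7. The ester group stays on C1, whose four neighbours are now all carbons: the ester carbon, the carbonyl carbon, C6 and C7. C6 keeps its hydrogen and its methylene and now carries O4. C1 and C6 are drawn as stereocentres.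

As drawn, this reaction is a 1,3-dipolar cycloaddition of a nitrile oxide to an alkene; a card of that class is counted over 31 such reactions that we have computed ourselves, each with a path that joins its two ends; all of them pair a nitrile oxide with a cyclic enone, come from parent structures in which the group on the nitrile oxide's carbon and the group on the double-bond carbon beside the carbonyl carbon of the cyclopentenone are varied, and have 13 to 17 non-hydrogen atoms in all. Energies are electronic energies at ωB97M-V/def2-TZVP//B3LYP-D3(BJ)/def2-SVP in the gas phase; a barrier counts from the separated molecules. On the card the middle eight tenths of the barriers run from 7.8 kcal/mol to 14.8 kcal/mol, around a median of 11.9 kcal/mol. How far such an estimate carries, the members show: left out in turn and given the median of the others, they are missed by 2.2 kcal/mol on the mean; for 58% of them the estimate lies within two kcal/mol. This reaction's own estimate, made without it, is 11.7 kcal/mol. The barrier from the calculation itself is 11.9 kcal/mol. Against the card's middle eight tenths this barrier lies inside the span. At 0.2 kcal/mol too low, the estimate's miss is smaller than the card's mean error of 2.2 kcal/mol. At the saddle point, C7-C1 measures 2.10 Å to 2.29 Å in eight of ten of the card's reactions, 2.20 Å by the card's estimate and 2.24 Å in the calculation; O4-C6 measures 2.11 Å to 2.58 Å in eight of ten of the card's reactions, 2.41 Å by the card's estimate and 2.21 Å in the calculation. By how far its bonds have changed, this is an early transition state.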